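Let us put the two partners up side by side, `FC(F)(F)[C:4]#[N+:5][O-:6]` and `C/[CH:2]=[CH:8]\CO`, and read what sits where. In the nitrile oxide, C4 carries the trifluoromethyl group and is triply bonded to N5, which bears the formal positive charge; O6, at the end, bears the negative one. In the alkene, C2 carries a methyl group and C8 carries a hydroxymethyl group, and the two substituents are cis across the double bond. The product is `C[C@@H:2]1[C:4](C(F)(F)F)=[N:5][O:6][C@@H:8]1CO`, a ring of five atoms as drawn, with the methyl and hydroxymethyl groups on neighbouring ring carbons.

Which bonds have to change to get there? C4-C2 forms and O6-C8 forms. C4-N5 drops to a double bond, and C2-C8 drops to a single bond. The reacting atoms C2, C4, N5, O6 and C8 make up a ring of five atoms at the transition state.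

So we have our questions on the board. Does the path pass through any stopping place between the partners and the ring? Where on the path does the transition state lie? How high is it? And where do the carbon-carbon contact and the oxygen-carbon contact stand at the points we look at?

Two conventions, then we walk. For the bonding, the bond orders are of Wiberg's kind, in the IAO basis. For the energies, what follows is electronic energy at B3LYP-D3(BJ)/def2-SVP in the gas phase wherever nothing else is named, with each barrier counted from the complex of the two partners.

On the matter of a stopping place, the path has a single stage. That leaves us one summit to find, and we look at the two new contacts as we come up to it: 25% into the stretch of the path in which the bonds change, the electronic energy at B3LYP-D3(BJ)/def2-SVP in the gas phase stands at 11.8 kcal/mol above the complex of the two partners; C4-C2 is 2.23 Å long (bond order 0.26), O6-C8 is 2.58 Å long (0.15).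

How does that place compare with the summit itself? In the calculation, the transition state lies at 27% of the stretch of the path in which the bonds change, and judged by how far the bond changes have come, the transition state is early.

Now the height. The climb along this path comes out as an 11.8 kcal/mol barrier in electronic energy above the complex of the two partners at B3LYP-D3(BJ)/def2-SVP in the gas phase. On the same geometries, the second method yields a 15.0 kcal/mol barrier in electronic energy above the complex of the two partners at ωB97M-V/def2-TZVP//B3LYP-D3(BJ)/def2-SVP in the gas phase.

Next we ask of each new bond where on the path it reaches its midpoint. For the carbon-carbon bond, C4-C2 is half changed at 40% of the stretch of the path in which the bonds change. For the oxygen-carbon bond, O6-C8 is half changed at 56% of that stretch.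

One more stop, beyond the summit, where we again read off both new contacts and the energy: 51% into the stretch of the path in which the bonds change, the electronic energy at B3LYP-D3(BJ)/def2-SVP in the gas phase stands at 3.5 kcal/mol above the complex of the two partners; C4-C2 is 1.88 Å long (bond order 0.67), O6-C8 is 2.32 Å long (0.40).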